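What do we actually mean by the barrier of this pyrone and alkyne step, and how high is it?

Let us start with the drawing, because it already tells us a good deal: `O=c1o[cH:7][c:3](-c2ccccc2)[cH:5][cH:9]1.FC(F)[C:1]#[CH:6]>>O=C1O[C@@H:7]2[C:3](c3ccccc3)=[CH:5][C@H:9]1[C:1](C(F)F)=[CH:6]2`. In the ring of `O=c1[cH:9][cH:5][c:3](-c2ccccc2)[cH:7]o1`, C7 is bonded to the ring oxygen, and C9 is bonded to the carbonyl carbon. The phenyl group stands on C3, so it sits on neither of the atoms that gain a new bond. In `[CH:6]#[C:1]C(F)F`, C1 carries the difluoromethyl group and C6 is the terminal carbon with its hydrogen. Two bonds form, C9-C1 and C7-C6. Inside the old ring, C5-C3 rises to a double bond, while C3-C7 and C9-C5 drop to a single bond. That gives the bridged product `O=C1O[C@H]2C=C(C(F)F)[C@@H]1C=C2c1ccccc1`.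

The step drawn here, read from left to right, is a Diels-Alder reaction of a 2-pyrone with an alkyne.

Now, what might one predict from these structures alone? The forecaster reasoned that the pyrone ring would have to surrender its delocalization in the transition state. The forecaster thought the alkyne a poor partner compared with an activated alkene. The forecaster concluded that the barrier should lie above that of an ordinary cycloaddition of a diene and an alkene. For the overall energy, the forecaster argued that turning two pi bonds into two sigma bonds should pay well. The forecaster reasoned that lost delocalization and the bridged framework would offset part of that gain, and that the new alkene would keep one pi bond of the alkyne.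

To put a number on the climb, we first have to fix the terms. The level is ωB97M-V/def2-TZVP//B3LYP-D3(BJ)/def2-SVP in the gas phase and the energies are given in electronic energy, unless something else is named; a barrier is counted from the separated molecules. This step has an 18.2 kcal/mol barrier in electronic energy above the separated molecules at ωB97M-V/def2-TZVP//B3LYP-D3(BJ)/def2-SVP in the gas phase. The blind forecast of 28.0 kcal/mol for the barrier in electronic energy above the separated molecules at ωB97M-V/def2-TZVP//B3LYP-D3(BJ)/def2-SVP in the gas phase came out 9.8 kcal/mol too high.

Here is where your question really bites, since one saddle point can carry several numbers. With the saddle point and the minima on both sides kept as optimised at B3LYP-D3(BJ)/def2-SVP, the barrier in electronic energy above the separated molecules in the gas phase comes to 14.0 kcal/mol at B3LYP-D3(BJ)/def2-SVP, 22.2 kcal/mol at B3LYP/6-31G(d), 20.9 kcal/mol at ωB97X-D/def2-TZVP and 18.2 kcal/mol at ωB97M-V/def2-TZVP. Set against the level of the geometries themselves, going from B3LYP-D3(BJ)/def2-SVP to B3LYP/6-31G(d)//B3LYP-D3(BJ)/def2-SVP, in electronic energy in the gas phase, raises the barrier, counted from the separated molecules, by 8.2 kcal/mol. In the same comparison, going from B3LYP-D3(BJ)/def2-SVP to ωB97X-D/def2-TZVP//B3LYP-D3(BJ)/def2-SVP, in electronic energy in the gas phase, raises the barrier, counted from the separated molecules, by 6.9 kcal/mol.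

Finally, let us see where the step leads. The step has a reaction energy in electronic energy between the minima at the two ends of the path at ωB97M-V/def2-TZVP//B3LYP-D3(BJ)/def2-SVP in the gas phase that comes to -40.3 kcal/mol. It also has a reaction energy in electronic energy between the minima at the two ends of the path at B3LYP-D3(BJ)/def2-SVP in the gas phase that comes to -36.8 kcal/mol. The calculation adds a reaction energy in electronic energy between the separate, relaxed molecules of the two sides at ωB97M-V/def2-TZVP//B3LYP-D3(BJ)/def2-SVP in the gas phase that comes to -46.2 kcal/mol. The blind forecast of -21.0 kcal/mol for the reaction energy in electronic energy between the separate, relaxed molecules of the two sides at ωB97M-V/def2-TZVP//B3LYP-D3(BJ)/def2-SVP in the gas phase came out 25.2 kcal/mol too high.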